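`COC[N+:2](=[CH2:1])[B-:6](F)(F)[CH2:5]/[CH:9]=[CH:8]/C`

Ring to keep in view: six atoms, C1, N2, B6, C5, C9 and C8, and every change in this step happens among them. Drawn out, the step is `COC[N+:2](=[CH2:1])[B-:6](F)(F)[CH2:5]/[CH:9]=[CH:8]/C>>COC[N:2]([CH2:1][C@H:8](C)[CH:9]=[CH2:5])[B:6](F)F`.

As drawn, from left to right, this step is a transfer of the allyl group from boron to the imine carbon within the adduct of an allylborane with an imine, over a ring of six, giving an aminoborane.

Reading the left side: C1 is double-bonded to N2, and N2 carries the formal plus charge and a methoxymethyl group. B6 carries the formal minus charge, two fluorines and C5. C5 is a methylene joined to C9, C9 is double-bonded to C8, and C8 bears a methyl group. Reading across the arrow: C8-C1 forms and C5-B6 breaks. C8-C9 drops to a single bond, C9-C5 rises to a double bond, and N2-C1 drops to a single bond. The formal charges are gone on the right.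

Open questions: how long are the two key bonds at the saddle point, how far has each come, and does one run ahead of the other? What happens to N2-B6, drawn single on both sides? Does charge shift at C1 and B6?

Conventions for these notes: by bond order is meant the Wiberg bond order in the IAO basis, by charge the IAO charge, at B3LYP-D3(BJ)/def2-SVP.

For scale, the path starts with C5-B6 at 1.63 Å at the reactant end of the path and ends with C8-C1 at 1.54 Å at the product end of the path. The saddle point, a boat with a single imaginary frequency of 418i cm-1, has C8-C1 at 2.11 Å and C5-B6 at 1.88 Å at the transition state. How far along? C8-C1 has made 44% of its change in bond order, and C5-B6 has made 37% of its change in bond order. Along the path C8-C1 and C5-B6 change together, and the path runs in one stage. As for its place between the two ends, the transition state is central.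

The optimised structure has N2-B6 with a bond order of 0.88 at the transition state, and beside it N2-C1 with a bond order of 1.38.

On charge, C1 carries -0.06 e on C1 at the reactant end of the path and -0.11 e on C1 at the transition state. B6 carries 0.58 e on B6 at the reactant end of the path and 0.60 e on B6 at the transition state.

Now the energies, and how high the saddle point stands. For these, the level is ωB97M-V/def2-TZVP//B3LYP-D3(BJ)/def2-SVP in the gas phase, the energies are given in enthalpy and a barrier is counted from the reactant at its lowest located minimum, unless something else is named. The calculation gives a barrier that comes to 12.9 kcal/mol above the reactant at its lowest located minimum, in enthalpy at ωB97M-V/def2-TZVP//B3LYP-D3(BJ)/def2-SVP in the gas phase.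

Where does the step end? The computed step closes with a reaction energy that comes to -27.1 kcal/mol between the reactant and the product, each at its lowest located minimum, in enthalpy at ωB97M-V/def2-TZVP//B3LYP-D3(BJ)/def2-SVP in the gas phase.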